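The bonds to make and break can be read off the labels in `Fc1cc(F)cc(/[CH:3]=[CH:1]/[CH2:6][SiH3:9])c1>>Fc1cc(F)cc([C@H:3]([CH:1]=[CH2:6])[SiH3:9])c1`. The step drawn here, read from left to right, is a 1,3-silyl shift of an allylsilane. Si9-C3 forms and Si9-C6 breaks, and the silyl group changes its carbon, from one end of a three-carbon chain to the other. One molecule goes in and one comes out, an isomer of it with the same atoms. The reactant has a phenyl ring with two fluorines, each meta to the chain, and the chain is drawn as a trans alkene. C3 is the carbon attached to that ring; it bears one hydrogen and is doubly bonded to C1. C1 bears one hydrogen as well and is singly bonded to C6. C6 is a methylene carbon, and its remaining bond goes to Si9. Si9 bears three hydrogens on both sides of the arrow, with no alkyl group, aryl group or halogen on silicon. The ring and its two fluorines are drawn alike on both sides as well. Within the chain, C6-C1 rises to a double bond and C1-C3 drops to a single bond. The product has Si9 on C3 and ends in a terminal vinyl group, made up of C1 with its hydrogen and C6 with two. C3 now bears hydrogen, the aryl ring, Si9 and C1, four different groups, and it is drawn as a stereocentre of one definite configuration. On geometries from B3LYP-D3(BJ)/def2-SVP throughout: electronic energies in the gas phase, with barriers from the reactant at its lowest located minimum. At B3LYP/def2-SVP this step's barrier is 49.8 kcal/mol, at B3LYP-D3(BJ)/def2-SVP 47.6 kcal/mol: a move by -2.2 kcal/mol. Over 138 steps of the class, computed alike, that change has a median of -1.6 kcal/mol; its middle eight tenths run from -2.6 kcal/mol to -0.4 kcal/mol: this step lies inside that span. For a next step of this class computed alike: add the class's median to the barrier at B3LYP/def2-SVP and allow for 1.2 kcal/mol: in eight of ten or more of these steps the sum lay that near the barrier at B3LYP-D3(BJ)/def2-SVP. This step's own sum, 48.2 kcal/mol, misses its barrier at B3LYP-D3(BJ)/def2-SVP by 0.6 kcal/mol: within the allowance; with nothing added the two barriers lie 2.2 kcal/mol apart; this step is one of the 138 steps counted.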